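Of the four ways in which the diene `CCC1=CC=CC1` can add to the alkene `C=C[N+](=O)[O-]`, which one has the smallest barrier, and at which level of theory is that answer given?

The labelled diene is `CC[C:3]1=[CH:7][CH:8]=[CH:4]C1`. C3 carries the ethyl group and is doubly bonded to C7, C8 is doubly bonded to C4, and the ring methylene joins C4 back to C3. The labelled alkene is `O=[N+]([O-])[CH:6]=[CH2:9]`, in which C6 carries the nitro group and C9 is the methylene end. The diene offers C3 and C4 as its termini, the alkene offers C6 and C9, and two bonds form between them in either of two pairings. In the meta pairing, C3-C9 and C4-C6 form, as in `CC[C:3]1=[CH:7][CH:8]=[CH:4]C1.O=[N+]([O-])[CH:6]=[CH2:9]>>CC[C@@:3]12C[C@@H:4]([CH:8]=[CH:7]1)[C@@H:6]([N+](=O)[O-])[CH2:9]2`. In the ortho pairing, C3-C6 and C4-C9 form, as in `CC[C:3]1=[CH:7][CH:8]=[CH:4]C1.O=[N+]([O-])[CH:6]=[CH2:9]>>CC[C@@:3]12C[C@@H:4]([CH:8]=[CH:7]1)[CH2:9][C@H:6]2[N+](=O)[O-]`. In both pairings C7-C8 rises to a double bond, while C3-C7, C8-C4 and C6-C9 each drop to a single bond. In the meta products C6 is bonded to C4, the terminus without the ethyl group. In the ortho products C6 is bonded to C3, and the nitro and ethyl groups stand on neighbouring carbons.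

Each pairing then divides by name. The meta pairing has an endo path to `CC[C@]12C=C[C@H](C1)[C@@H]([N+](=O)[O-])C2` and an exo path to `CC[C@@]12C=C[C@@H](C1)[C@@H]([N+](=O)[O-])C2`. The ortho pairing has an endo path to `CC[C@@]12C=C[C@@H](C[C@H]1[N+](=O)[O-])C2` and an exo path to `CC[C@@]12C=C[C@@H](C[C@@H]1[N+](=O)[O-])C2`. The endo and exo products of one pairing share their connections and differ as stereoisomers. On all four paths the reacting atoms form a ring of six atoms at the transition state. Two questions are open. How far have the new bonds come at each transition state, and how high is each barrier?

Bond orders are Wiberg bond orders in the IAO basis, at B3LYP-D3(BJ)/def2-SVP. Take the endo meta path, with C3-C9 and C4-C6 as its new bonds. There, C3-C9 has covered 43% of the way to its product bond order at the transition state of the endo meta path, and C4-C6 has covered 29% of the way to its product bond order. For the pair as a whole, the two forming bonds have made 36% of their change in bond order on average. The exo meta path forms the same pair of bonds. Here, C3-C9 has covered 44% of the way to its product bond order at the transition state of the exo meta path, and C4-C6 has covered 30% of the way to its product bond order. Taking the pair as a whole, the two forming bonds have made 37% of their change in bond order on average.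

The ortho pairing puts C3-C6 and C4-C9 in their place. On the endo path, C3-C6 has covered 23% of the way to its product bond order at the transition state of the endo ortho path, and C4-C9 has covered 45% of the way to its product bond order. For this pair, the two forming bonds have made 34% of their change in bond order on average. The exo path forms the same two bonds. In its optimised structure, C3-C6 has covered 20% of the way to its product bond order at the transition state of the exo ortho path, and C4-C9 has covered 49% of the way to its product bond order. Over this pair, the two forming bonds have made 35% of their change in bond order on average.

With the four transition states in view, how do their barriers line up? Energies are given in electronic energy at ωB97M-V/def2-TZVP//B3LYP-D3(BJ)/def2-SVP in the gas phase, unless something else is named, and a barrier is counted from the separated molecules. In rising order of the barrier in electronic energy above the separated molecules at ωB97M-V/def2-TZVP//B3LYP-D3(BJ)/def2-SVP in the gas phase: the endo ortho path, 8.4 kcal/mol; the endo meta path, 9.8 kcal/mol, and the exo ortho path, 9.9 kcal/mol, about the same; the exo meta path, 11.3 kcal/mol. The four paths span a range of 2.9 kcal/mol between the lowest and the highest value of the barrier in electronic energy above the separated molecules at ωB97M-V/def2-TZVP//B3LYP-D3(BJ)/def2-SVP in the gas phase in the series. Within the ortho pairing, the barrier in electronic energy above the separated molecules at ωB97M-V/def2-TZVP//B3LYP-D3(BJ)/def2-SVP in the gas phase of the exo ortho path lies 1.5 kcal/mol above that of the endo ortho path. Across both the pairing and the name, the barrier in electronic energy above the separated molecules at ωB97M-V/def2-TZVP//B3LYP-D3(BJ)/def2-SVP in the gas phase of the exo meta path lies 2.9 kcal/mol above that of the endo ortho path.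

The levels tried divide on which path to name, and the verdict that comes next is given at ωB97M-V/def2-TZVP. The endo ortho path is favoured over the endo meta path, of the paths computed, and the barrier in electronic energy above the separated molecules at ωB97M-V/def2-TZVP//B3LYP-D3(BJ)/def2-SVP in the gas phase of the endo meta path lies 1.4 kcal/mol above that of the endo ortho path.

What of the two sides of each reaction, taken as relaxed molecules? In rising order of the reaction energy in electronic energy between the separate, relaxed molecules of the two sides at ωB97M-V/def2-TZVP//B3LYP-D3(BJ)/def2-SVP in the gas phase: the exo ortho path, -34.7 kcal/mol, and the endo ortho path, -34.3 kcal/mol, and the exo meta path, -34.3 kcal/mol, and the endo meta path, -34.1 kcal/mol, about the same.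

What sets the transition states apart? As for their position on the path, the transition state is early in all four paths. The balance between the two new bonds comes next, and in rising order of the synchronicity at the transition state: the exo ortho path, 0.57; the endo ortho path, 0.67; the endo meta path, 0.80, and the exo meta path, 0.81, about the same. Which new bond has come further on the ortho paths? At the transition state of the endo ortho path, C3-C6 is less advanced than C4-C9. On the second ortho path, C4-C9 is further along than C3-C6 at the transition state of the exo ortho path.

How far do these barriers hang on the level? The same transition states can be read at the level of their geometries, and the calculation there has a barrier of 4.0 kcal/mol in electronic energy above the separated molecules at B3LYP-D3(BJ)/def2-SVP in the gas phase on the endo meta path. Beside it stands a barrier of 4.8 kcal/mol in electronic energy above the separated molecules at B3LYP-D3(BJ)/def2-SVP in the gas phase on the exo meta path. Next comes a barrier of 1.6 kcal/mol in electronic energy above the separated molecules at B3LYP-D3(BJ)/def2-SVP in the gas phase on the endo ortho path. The fourth value is a barrier of 1.3 kcal/mol in electronic energy above the separated molecules at B3LYP-D3(BJ)/def2-SVP in the gas phase on the exo ortho path.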